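In `Cl[C:3]1=[CH:6]CC[CH:1]=[CH:8]1.N#C[C:2]#[C:4]C#N>>N#C[C:2]1=[C:4](C#N)[C@@H:1]2CC[C@H:6]1[C:3](Cl)=[CH:8]2`, what has to be made and broken, and between which labelled atoms?

The step drawn here, read from left to right, is a Diels-Alder reaction with an alkyne as the dienophile.

Two bonds form, C6-C2 and C1-C4, and none breaks outright. What gives way is multiple bonding: C6-C3 drops to a single bond, C8-C1 drops to a single bond, and C2-C4, a triple bond on the left, stands as a double bond on the right. C3-C8, a single bond in the ring on the left, rises to a double bond.

The first molecule is a chlorocyclohexadiene: a six-membered carbon ring in which C3 and C8 link the two double bonds, and two unlabelled methylene carbons complete the ring between C1 and C6. The second is dicyanoacetylene, whose alkyne carbons, C2 and C4, each carry a cyano group. C6 and C1, the ends of the diene, each carry one hydrogen. The chlorine stands on C3, next to C6, and C8 carries one hydrogen. The product is a single bicyclic molecule: C1 and C6 are its bridgeheads, joined by three two-carbon bridges, namely C4 and C2, C8 and C3, and the two methylene carbons.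

The geometries come from B3LYP-D3(BJ)/def2-SVP and stay the same at both levels; electronic energies in the gas phase are used throughout; each reaction energy is taken between the separate, relaxed molecules of the two sides.

This step's reaction energy reads -55.2 kcal/mol at B3LYP-D3(BJ)/def2-SVP and -49.9 kcal/mol at B3LYP-D3(BJ)/def2-TZVP: a shift of +5.3 kcal/mol.

Over 121 counted steps of this class, the same change of level shifts the reaction energy by +5.7 kcal/mol in the median, by +4.9 kcal/mol to +8.3 kcal/mol in eight of ten; among those counted, this step lies inside that span.

On a further step of the class, add 5.7 kcal/mol to the value at B3LYP-D3(BJ)/def2-SVP, and the result estimates that step's reaction energy at B3LYP-D3(BJ)/def2-TZVP, usually to within 2.6 kcal/mol (how far that span reaches from its median); it is the shift's spread that the margin measures: how near either level comes to the true value is another matter.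

Worked on this step, -55.2 kcal/mol plus 5.7 kcal/mol makes -49.5 kcal/mol, where B3LYP-D3(BJ)/def2-TZVP gives -49.9 kcal/mol; the difference, 0.4 kcal/mol, is inside the margin.

How often such an estimate holds was counted on some computed cases of the class; for further cases it may hold less often.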